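`O=[C:8]1[CH2:9][CH:7]=[C:2](C(F)(F)F)[CH2:1][O:6]1>>O=[C:8]=[O:6].FC(F)(F)[C:2]([CH:7]=[CH2:9])=[CH2:1]`

`COc1ccc([C:2]2=[CH:7][CH2:9][C:8](=O)[O:6][CH2:1]2)cc1>>COc1ccc([C:2]([CH:7]=[CH2:9])=[CH2:1])cc1.O=[C:8]=[O:6]`

The pair shown is made of two reactions of a single class: from left to right as drawn, a retro-hetero-Diels-Alder loss of carbon dioxide from a 3,6-dihydro-2-pyranone to a diene each time.

One group on one ring carbon separates the two starting materials: C2 carries a trifluoromethyl group in the trifluoromethyl member and a 4-methoxyphenyl group in the 4-methoxyphenyl member. Reading them as a synthetic chemist, I see one molecule on the left-hand side of each reaction, a six-membered ring made of C1, C2, C7, C9, C8 and O6. C8 is the carbonyl carbon, O6 is the ring oxygen, and the ring double bond joins C7 and C2. The right-hand side holds two molecules: carbon dioxide, made up of C8, O6 and the carbonyl oxygen, and an open-chain diene with the carbon chain C1, C2, C7, C9. For both members, C9-C8 breaks and C1-O6 breaks. C9-C7 rises to a double bond, C2-C1 rises to a double bond, and O6-C8 rises to a double bond, while C7-C2 drops to a single bond. The changed group sits directly on C2, an atom whose bonds change, on both sides of the arrow. In the diene, C2 is an inner carbon of the chain, bonded to C1 and C7. The trifluoromethyl group is attached to C2 through its carbon, the 4-methoxyphenyl group through a ring carbon, and its methoxy group stands on the ring carbon opposite that attachment.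

Structures are not part of the comparison: reactants and products are the gas-phase ones in both media; neither the kind of energy nor the level changes: each number is an electronic reaction energy at B3LYP-D3(BJ)/def2-SVP; two reaction energies within 1.0 kcal/mol of each other are too close to call; otherwise the more negative one is named as the lower; for both members the reaction energy is taken between the separate, relaxed molecules of the two sides, right-hand side less left-hand side.

In the gas phase the reaction energy of the trifluoromethyl member is 2.7 kcal/mol and that of the 4-methoxyphenyl member 3.7 kcal/mol; the two differ by 1.0 kcal/mol: too close to call.

In a conductor-like polarizable continuum model of acetonitrile, 6.2 kcal/mol is computed as the reaction energy of the trifluoromethyl member, 7.7 kcal/mol as that of the 4-methoxyphenyl member: a difference of 1.5 kcal/mol, and the trifluoromethyl member lies lower.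

The difference, the 4-methoxyphenyl member's reaction energy less the trifluoromethyl member's, is itself a reaction energy: that of a formal exchange, the 4-methoxyphenyl member's reaction run forwards and the trifluoromethyl member's run backwards.

As the medium changes, the trifluoromethyl member's reaction energy shifts by +3.5 kcal/mol, the 4-methoxyphenyl member's by +4.0 kcal/mol; with its sign, the difference is +1.0 kcal/mol before and +1.5 kcal/mol after the change, 0.5 kcal/mol apart.

From 247 reactions of this class 300 pairs were formed and counted: signs aside, the median is 3.2 kcal/mol for a reaction energy's shift and 0.5 kcal/mol for a difference's change, and 1.0 kcal/mol bounds the change in eight pairs out of ten; a lower member can be named in the gas phase in 215 pairs: in the conductor-like model of acetonitrile the same member is lower in 198, the other in 1, and the call is too close in 16; this pair was itself counted.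

In the case of one more pair from this class, the difference in the conductor-like model of acetonitrile can be put equal to the one in the gas phase, a rule that is off by 1.0 kcal/mol or less eight times out of ten; the ranking is kept in 198 of 215 ranked pairs; one reaction energy alone shifts by 3.2 kcal/mol in the median, at least double the 0.5 kcal/mol of a difference; agreement between the two settings is counted; the accuracy of the continuum model is a separate matter.

The rule, applied to this pair, misses by 0.5 kcal/mol, within the 1.0 kcal/mol allowed; the call is too close in the gas phase; in the conductor-like model of acetonitrile the lower reaction energy belongs to the trifluoromethyl member.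

How often such an estimate holds was counted on some computed cases of the class; for further cases it may hold less often.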